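Two bonds have to be made and one broken in `CC(C)(CC#N)[C:4]#[CH:2].C[S:7][OH:3]>>CC(C)(CC#N)/[CH:4]=[CH:2]/[S@@:7](C)=[O:3]`: C4-H3 and C2-S7 form, and O3-H3 breaks. The step drawn here, read from left to right, is a syn addition of a sulfenic acid to an alkyne over five centres, giving the vinyl sulfoxide. Reading the drawing, the hydrogen leaves the oxygen of the sulfenic acid and lands on C4, the alkyne carbon that carries the quaternary centre, while the sulfur goes onto the terminal carbon C2. The sulfur keeps its methyl group and its oxygen. The carbon-carbon triple bond of the alkyne is a double bond in the product, the O3-S7 single bond becomes a double bond, and the cyano group stays as it was.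

The questions I have are plain ones. How high is the saddle point of this step? Is that one number, or does it move when the method changes on the same structures? What happens to it once a solvent is put around the molecules? And where does the step end up?

To pin down what a number means here, energies are given in electronic energy at ωB97M-V/def2-TZVP//B3LYP-D3(BJ)/def2-SVP in the gas phase and a barrier is counted from the separated molecules, unless something else is named. The calculation finds a 14.3 kcal/mol barrier above the separated molecules, in electronic energy at ωB97M-V/def2-TZVP//B3LYP-D3(BJ)/def2-SVP in the gas phase. Side by side, keeping the structures of the saddle point and of the minima on both sides as B3LYP-D3(BJ)/def2-SVP gave them, the barrier in electronic energy above the separated molecules in the gas phase is 8.6 kcal/mol at B3LYP-D3(BJ)/def2-SVP, 14.2 kcal/mol at M06-2X/6-31G(d), 6.6 kcal/mol at PBE0-D3(BJ)/def2-TZVP, 13.1 kcal/mol at ωB97X-D/def2-SVP and 14.3 kcal/mol at ωB97M-V/def2-TZVP.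

It helps me to read these against the method that made the geometries. Set against B3LYP-D3(BJ)/def2-SVP, M06-2X/6-31G(d)//B3LYP-D3(BJ)/def2-SVP raises the barrier, counted from the separated molecules, by 5.6 kcal/mol; both barriers are in electronic energy in the gas phase. Next, set against B3LYP-D3(BJ)/def2-SVP, PBE0-D3(BJ)/def2-TZVP//B3LYP-D3(BJ)/def2-SVP lowers the barrier, counted from the separated molecules, by 2.0 kcal/mol; both barriers are in electronic energy in the gas phase. Third, set against B3LYP-D3(BJ)/def2-SVP, ωB97X-D/def2-SVP//B3LYP-D3(BJ)/def2-SVP raises the barrier, counted from the separated molecules, by 4.5 kcal/mol; both barriers are in electronic energy in the gas phase.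

Solvent is the last thing I check, two continuum models for each of two solvents. At B3LYP-D3(BJ)/def2-SVP, in electronic energy, a conductor-like polarizable continuum model of acetonitrile in place of the gas phase raises the barrier, counted from the separated molecules, by 2.6 kcal/mol, and at B3LYP-D3(BJ)/def2-SVP, in electronic energy, the SMD (solvation model based on density) continuum model of acetonitrile in place of the gas phase raises the barrier, counted from the separated molecules, by 2.3 kcal/mol. The second solvent gets the same pair of models: at B3LYP-D3(BJ)/def2-SVP, in electronic energy, a conductor-like polarizable continuum model of toluene in place of the gas phase raises the barrier, counted from the separated molecules, by 1.6 kcal/mol, and at B3LYP-D3(BJ)/def2-SVP, in electronic energy, the SMD (solvation model based on density) continuum model of toluene in place of the gas phase raises the barrier, counted from the separated molecules, by 1.2 kcal/mol.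

And where does all this end, once the vinyl sulfoxide `C[S@@](=O)/C=C/C(C)(C)CC#N` has formed? The step has a reaction energy that comes to -16.4 kcal/mol between the minima at the two ends of the path, in electronic energy at B3LYP-D3(BJ)/def2-SVP in the gas phase. The path shows a reaction energy that comes to -24.5 kcal/mol between the minima at the two ends of the path, in electronic energy at ωB97M-V/def2-TZVP//B3LYP-D3(BJ)/def2-SVP in the gas phase.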